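`C[CH2:5][OH:3].Fc1c(F)c(F)c([C:4](C(F)(F)F)=[O:1])c(F)c1F`

C4 of the carbonyl compound `[O:1]=[C:4](c1c(F)c(F)c(F)c(F)c1F)C(F)(F)F` carries a trifluoromethyl group and a pentafluorophenyl ring and is double-bonded to O1, while C5 of the alcohol `C[CH2:5][OH:3]` carries a methyl group, H5 and the hydroxyl oxygen O3, which bears H3. The step as drawn is `C[CH2:5][OH:3].Fc1c(F)c(F)c([C:4](C(F)(F)F)=[O:1])c(F)c1F>>C[CH:5]=[O:3].Fc1c(F)c(F)c([C@@H:4](C(F)(F)F)[OH:1])c(F)c1F`. The step drawn here, read from left to right, is an uncatalysed transfer of two hydrogens from an alcohol to a carbonyl group. The bonds H5-C4 and H3-O1 form, and H5-C5 and O3-H3 break; C5-O3 gains double-bond character, and C4-O1 drops to a single bond.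

The forecaster pictured both hydrogens moving in one concerted motion. It reasoned that H5 must leave a saturated carbon and that this would be costly. It also reasoned that the two fluorinated groups on C4 should make that carbon very electrophilic and pull the barrier down. The methyl group on C5 should give modest help to the positive character developing there. The forecaster argued that the same fluorinated groups should destabilise the starting carbonyl and that a tetrahedral C4 would relieve them. The gain on the fluorinated side should outweigh the cost on the alcohol side, and the step should run downhill.

To put numbers on this, energies are given in electronic energy at ωB97M-V/def2-TZVP//B3LYP-D3(BJ)/def2-SVP in the gas phase and a barrier is counted from the separated molecules, unless something else is named. The calculation gives a barrier of 22.4 kcal/mol in electronic energy above the separated molecules at ωB97M-V/def2-TZVP//B3LYP-D3(BJ)/def2-SVP in the gas phase. The blind forecast of 32.0 kcal/mol for the barrier in electronic energy above the separated molecules at ωB97M-V/def2-TZVP//B3LYP-D3(BJ)/def2-SVP in the gas phase proved 9.6 kcal/mol too high.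

The first correction brings a barrier of 19.4 kcal/mol in electronic energy with zero-point energy above the separated molecules at ωB97M-V/def2-TZVP//B3LYP-D3(BJ)/def2-SVP in the gas phase. The enthalpy of activation is the heat content of the saddle point minus that of the separated reactants, with zero-point and thermal energy included. Next comes a barrier of 18.8 kcal/mol in enthalpy above the separated molecules at ωB97M-V/def2-TZVP//B3LYP-D3(BJ)/def2-SVP in the gas phase. The harmonic treatment then brings a barrier of 31.9 kcal/mol in free energy (harmonic, 1 atm) above the separated molecules at ωB97M-V/def2-TZVP//B3LYP-D3(BJ)/def2-SVP in the gas phase. Treating the low modes after Grimme yields a barrier of 32.7 kcal/mol in free energy (low modes after Grimme, 1 atm) above the separated molecules at ωB97M-V/def2-TZVP//B3LYP-D3(BJ)/def2-SVP in the gas phase. The other standard state gives a barrier of 30.0 kcal/mol in free energy (harmonic, 1 M) above the separated molecules at ωB97M-V/def2-TZVP//B3LYP-D3(BJ)/def2-SVP in the gas phase and a barrier of 30.8 kcal/mol in free energy (low modes after Grimme, 1 M) above the separated molecules at ωB97M-V/def2-TZVP//B3LYP-D3(BJ)/def2-SVP in the gas phase.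

The structures can also be held fixed while the method is exchanged. Level after level on the same structures (the saddle point and the minima on both sides, from B3LYP-D3(BJ)/def2-SVP), the barrier in electronic energy above the separated molecules in the gas phase reads 13.3 kcal/mol at B3LYP-D3(BJ)/def2-SVP, 16.6 kcal/mol at PBE0-D3(BJ)/def2-TZVP, 16.5 kcal/mol at ωB97X-D/def2-SVP and 22.4 kcal/mol at ωB97M-V/def2-TZVP. In electronic energy in the gas phase, the change from B3LYP-D3(BJ)/def2-SVP to PBE0-D3(BJ)/def2-TZVP//B3LYP-D3(BJ)/def2-SVP raises the barrier, counted from the separated molecules, by 3.3 kcal/mol. In the same comparison, in electronic energy in the gas phase, the change from B3LYP-D3(BJ)/def2-SVP to ωB97X-D/def2-SVP//B3LYP-D3(BJ)/def2-SVP raises the barrier, counted from the separated molecules, by 3.2 kcal/mol.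

The path ends with a reaction energy that comes to -12.2 kcal/mol in electronic energy between the minima at the two ends of the path at B3LYP-D3(BJ)/def2-SVP in the gas phase. It also carries a reaction energy that comes to -12.4 kcal/mol in electronic energy between the minima at the two ends of the path at ωB97M-V/def2-TZVP//B3LYP-D3(BJ)/def2-SVP in the gas phase. The step has a reaction energy that comes to -11.1 kcal/mol in electronic energy between the separate, relaxed molecules of the two sides at ωB97M-V/def2-TZVP//B3LYP-D3(BJ)/def2-SVP in the gas phase. The blind forecast of -10.0 kcal/mol for the reaction energy in electronic energy between the separate, relaxed molecules of the two sides at ωB97M-V/def2-TZVP//B3LYP-D3(BJ)/def2-SVP in the gas phase proved 1.1 kcal/mol too high, which counts as a hit.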